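`C1[CH:2]=[CH:3][CH:1]=[CH:7]1.CCC(=O)[C:5]#[C:8]CC`

The ring of six atoms in which the bonds change at the saddle point, C2, C3, C1, C7, C5 and C8, belongs to the step `C1[CH:2]=[CH:3][CH:1]=[CH:7]1.CCC(=O)[C:5]#[C:8]CC>>CCC(=O)[C:5]1=[C:8](CC)[C@H:2]2C[C@@H:7]1[CH:1]=[CH:3]2`. The step drawn here, read from left to right, is a Diels-Alder reaction with an alkyne as the dienophile. Turning an acyl group about its bond to the alkyne carbon can give more than one saddle point, and only one of them is given here, so its barrier is not shown to be the lowest; in a check of twelve reactions of ester and ketone alkynes (b3lyp-d3bj with def2-svp, three starts each, one group turned) two or three were found, the next about as high as the lowest on ten.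

In the five-membered ring on the left of the arrow, C2 and C7 are the outer ends of the two double bonds C2-C3 and C1-C7, and a methylene group links these two atoms. The alkyne carries the acyl group on C5 and an ethyl group on C8. Two bonds form: C2-C8 and C7-C5. C3-C1 rises to a double bond. C2-C3 drops to a single bond, and C1-C7 drops to a single bond too. C8-C5, triple in the alkyne, is drawn double in the product.

The saddle point and the minima on both sides were optimised at B3LYP-D3(BJ)/def2-SVP, and every other level is a single point on those geometries. What does each of the five other levels do to the barrier of this one saddle point? What do the barriers themselves come to, and what becomes of the reaction energy?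

Energies are given in electronic energy at B3LYP-D3(BJ)/def2-SVP in the gas phase and a barrier is counted from the separated molecules, unless something else is named. The first case changes the basis set alone, and here in electronic energy in the gas phase, the change from B3LYP-D3(BJ)/def2-SVP to B3LYP-D3(BJ)/6-31G(d)//B3LYP-D3(BJ)/def2-SVP lowers the barrier, counted from the separated molecules, by 1.8 kcal/mol. Next comes a level whose name differs in both of its parts: in electronic energy in the gas phase, the change from B3LYP-D3(BJ)/def2-SVP to M06-2X/def2-TZVP//B3LYP-D3(BJ)/def2-SVP raises the barrier, counted from the separated molecules, by 5.8 kcal/mol. For the level after that, in electronic energy in the gas phase, the change from B3LYP-D3(BJ)/def2-SVP to PBE0-D3(BJ)/def2-TZVP//B3LYP-D3(BJ)/def2-SVP moves the barrier, counted from the separated molecules, by 0.4 kcal/mol: the two values count as about the same. Two levels remain. At the first of them, in electronic energy in the gas phase, the change from B3LYP-D3(BJ)/def2-SVP to ωB97M-V/def2-TZVP//B3LYP-D3(BJ)/def2-SVP raises the barrier, counted from the separated molecules, by 5.2 kcal/mol. At the second, in electronic energy in the gas phase, the change from B3LYP-D3(BJ)/def2-SVP to ωB97X-D/def2-SVP//B3LYP-D3(BJ)/def2-SVP raises the barrier, counted from the separated molecules, by 3.9 kcal/mol.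

The barriers themselves come next, in the same order of levels. In the calculation, with the saddle point and the minima on both sides kept as optimised at B3LYP-D3(BJ)/def2-SVP, the barrier in electronic energy above the separated molecules in the gas phase comes to 12.3 kcal/mol at B3LYP-D3(BJ)/def2-SVP, 10.5 kcal/mol at B3LYP-D3(BJ)/6-31G(d), 18.1 kcal/mol at M06-2X/def2-TZVP, 11.9 kcal/mol at PBE0-D3(BJ)/def2-TZVP, 17.5 kcal/mol at ωB97M-V/def2-TZVP and 16.2 kcal/mol at ωB97X-D/def2-SVP.

Now the reaction energies, in that order again. The level of the optimisation gives a reaction energy that comes to -38.4 kcal/mol between the separate, relaxed molecules of the two sides, in electronic energy at B3LYP-D3(BJ)/def2-SVP in the gas phase. The change of basis set alone gives a reaction energy that comes to -39.3 kcal/mol between the separate, relaxed molecules of the two sides, in electronic energy at B3LYP-D3(BJ)/6-31G(d)//B3LYP-D3(BJ)/def2-SVP in the gas phase. The calculation then arrives at a reaction energy that comes to -33.1 kcal/mol between the separate, relaxed molecules of the two sides, in electronic energy at M06-2X/def2-TZVP//B3LYP-D3(BJ)/def2-SVP in the gas phase. After it stands a reaction energy that comes to -41.1 kcal/mol between the separate, relaxed molecules of the two sides, in electronic energy at PBE0-D3(BJ)/def2-TZVP//B3LYP-D3(BJ)/def2-SVP in the gas phase. The last two single points give a reaction energy that comes to -37.6 kcal/mol between the separate, relaxed molecules of the two sides, in electronic energy at ωB97M-V/def2-TZVP//B3LYP-D3(BJ)/def2-SVP in the gas phase, and a reaction energy that comes to -43.9 kcal/mol between the separate, relaxed molecules of the two sides, in electronic energy at ωB97X-D/def2-SVP//B3LYP-D3(BJ)/def2-SVP in the gas phase.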